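The diazo compound `CC(=O)[CH:6]=[N+:5]=[N-:8]` carries an acetyl group on its carbon C6, which also bears one hydrogen and is bonded to the central nitrogen N5; the terminal nitrogen N8 ends the chain. The alkyne `[CH:4]#[C:3]c1ccco1` has a furan ring on its carbon C3, attached through the ring carbon next to the ring oxygen, while its other alkyne carbon, C4, bears only a hydrogen. With labels on the reacting atoms, the step reads `CC(=O)[CH:6]=[N+:5]=[N-:8].c1coc([C:3]#[CH:4])c1>>CC(=O)[C@H:6]1[N:5]=[N:8][CH:4]=[C:3]1c1ccco1`. The step drawn here, read from left to right, is a 1,3-dipolar cycloaddition of a diazo compound to an alkyne. C6-C3 and N8-C4 are the new bonds, and the atoms C6, N5, N8, C4 and C3 make up the five-membered ring of the product. The acetyl group and the furan ring end up on neighbouring ring atoms, C6 and C3. C6-N5 drops to a single bond, and C3-C4, drawn triple in the alkyne, is drawn double in the product.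

The saddle point and the minima on both sides were optimised at B3LYP-D3(BJ)/def2-SVP in the gas phase. At that saddle point the reacting atoms form a ring of five atoms, and the arrangement is s-trans: the oxygen of the carbonyl group on C6 lies on the side of its bond to C6 away from the double bond C6-N5. Two other levels, B3LYP/6-31G(d) and PBE0-D3(BJ)/def2-SVP, enter as single points on those same geometries. How far apart do the barriers lie from one level to another? How high is the barrier at each level? What reaction energy comes with each?

The setting, unless another is named: electronic energy, B3LYP-D3(BJ)/def2-SVP, the gas phase, with a barrier measured from the separated molecules. Among the single points, from B3LYP-D3(BJ)/def2-SVP to B3LYP/6-31G(d)//B3LYP-D3(BJ)/def2-SVP the barrier, counted from the separated molecules, rises by 6.6 kcal/mol; both barriers are in electronic energy in the gas phase. For the other single point, from B3LYP-D3(BJ)/def2-SVP to PBE0-D3(BJ)/def2-SVP//B3LYP-D3(BJ)/def2-SVP the barrier, counted from the separated molecules, moves by 0.9 kcal/mol: the two values count as about the same; both barriers are in electronic energy in the gas phase. As for the barriers themselves, keeping the structures of the saddle point and of the minima on both sides as B3LYP-D3(BJ)/def2-SVP gave them, the barrier in electronic energy above the separated molecules in the gas phase is 13.6 kcal/mol at B3LYP-D3(BJ)/def2-SVP, 20.2 kcal/mol at B3LYP/6-31G(d) and 12.7 kcal/mol at PBE0-D3(BJ)/def2-SVP.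

The energy of the product side remains to be placed. The step comes with a -51.8 kcal/mol reaction energy at B3LYP-D3(BJ)/def2-SVP in the gas phase, in electronic energy, between the separate, relaxed molecules of the two sides. The first single point gives a -47.8 kcal/mol reaction energy at B3LYP/6-31G(d)//B3LYP-D3(BJ)/def2-SVP in the gas phase, in electronic energy, between the separate, relaxed molecules of the two sides. The second single point gives a -60.4 kcal/mol reaction energy at PBE0-D3(BJ)/def2-SVP//B3LYP-D3(BJ)/def2-SVP in the gas phase, in electronic energy, between the separate, relaxed molecules of the two sides.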